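Student: How high is the barrier for opening the four-membered ring in `O[C@H]1[C@@H]2[N:5]3[C@H:1]1[CH2:7][C@H:9]23`, and what does the transition state look like?

Let us begin as somebody would who has only the drawings. The forecaster thought at once of a four-membered ring coming apart into two unsaturated pieces. It reasoned that the cage of small fused rings should leave the ring bonds weakened in the reactant. The forecaster argued that this stored energy would bring the barrier below that of an ordinary ring of this kind, and it reasoned that the three-membered ring kept in the product would hold back part of the release. The forecaster expected the carbon-nitrogen bond to be stretched further than the carbon-carbon bond at the saddle point. It reasoned that the nitrogen lone pair and the small ring at N5 and C9 would support the nitrogen end, and that the carbon bearing the hydroxyl group would support the carbon end. The forecaster pictured both bonds as clearly stretched and the two new double bonds as only partly made, so it expected a transition state that is central.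

Now the drawings themselves, read plainly. The ring in question holds N5, C1, C7 and C9. Between the reactant and the product `O[C@@H]([C@@H]1[N:5]=[CH:9]1)[CH:1]=[CH2:7]`, C9-C7 breaks and C1-N5 breaks. C7-C1 rises to a double bond, which gives the vinyl group, and C9-N5 rises to a double bond inside the three-membered ring that remains. The product is one molecule, held together through the carbon that bears the hydroxyl group.

The saddle point and the energies at ωB97X-D3/def2-TZVP are those of the data set of Grambow, Pattanaik and Green: electronic energies in the gas phase, each side as the set optimised it. The set checked that the motion of the imaginary mode fits the bonds that change and reports no path followed down from the saddle point. Bond orders (Wiberg, IAO basis) and IAO charges are ours, at B3LYP-D3(BJ)/def2-SVP on the set's geometries, as is any energy named at that level.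

Take the carbon-carbon bond to begin with. The optimised structures show a C9-C7 distance of 1.51 Å in the reactant and a C9-C7 distance of 1.84 Å at the transition state. On this length, the forecast of 2.05 Å for C9-C7 is 0.21 Å longer than the calculated value.

The carbon-nitrogen bond is next. Here the geometries have a C1-N5 distance of 1.54 Å in the reactant and a C1-N5 distance of 2.18 Å at the transition state. The forecast of 2.20 Å for C1-N5 is 0.02 Å longer than the calculated value and counts as a hit.

Lengths are one measure; bond orders are another. At the saddle point, the bond order of C1-N5 at the transition state, 0.18, is smaller than that of C9-C7, 0.48. The two bonds that gain double-bond character appear as C7-C1 with a bond order of 1.24 at the transition state and C9-N5 with a bond order of 1.10. Expressed as shares of the whole change, C9-C7 stands at 53% of its change in bond order, and C1-N5 stands at 82% of its change in bond order. The two can be put into one figure: on average the two breaking bonds stand at 67% of their change in bond order. The evenness of the changes is expressed by a synchronicity of 0.78 at the transition state. As to where the saddle point stands between the two sides, the blind forecast that the transition state would be central does not hold: this is a late transition state.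

The charges are worth a glance, each atom beside itself. Nitrogen appears as N5 with a charge of -0.33 e in the reactant and N5 with a charge of -0.56 e at the transition state. Its former partner appears as C1 with a charge of 0.00 e in the reactant and C1 with a charge of 0.14 e at the transition state.

The vibrational analysis shows a single imaginary frequency of 1315i cm-1.

Finally the energies, which is what you asked about. Comparing product and reactant, the calculation finds a reaction energy that comes to 7.5 kcal/mol. For the way back there is a reverse barrier of 73.8 kcal/mol above the product. In the forward direction the molecule faces an 81.3 kcal/mol barrier above the reactant. Regarding that height, the blind forecast of 37.0 kcal/mol for the barrier lies 44.3 kcal/mol under the calculated value.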